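Notes to self, so I can rebuild this one cold. Start at the reactant end, with the two molecules as drawn: `CC(=O)/[C:1](C)=[S+:9]/[O-:4].C[C:2]#[C:8]Br>>CC(=O)[C@:1]1(C)[S:9][O:4][C:8](Br)=[C:2]1C`. The step drawn here, read from left to right, is a 1,3-dipolar cycloaddition of a sulfine (a thiocarbonyl oxide) to an alkyne. This sulfine has two forms, and this step starts from the one with the larger group on carbon across from the oxygen; its barrier and reaction energy count from that form alone.

Reading the left side: C1 carries a methyl group and an acetyl group, and it is double-bonded to S9. S9 carries O4, with a positive formal charge on S9 and a negative one on O4. In the other molecule, C2 and C8 are joined by a triple bond; C2 carries a methyl group and C8 carries the bromine.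

Now the right side. Two bonds form: C1-C2 and O4-C8. The new ring has five atoms, running C1, S9, O4, C8, C2 and back to C1. C1-S9 drops to a single bond, C2 and C8 are joined by a double bond, and the formal charges are gone. The acetyl group stays outside the ring. C1 ends up with four different groups on it: methyl, acetyl, S9 and C2. The bromine stays on C8, and the methyl group stays on C2.

Still open: the height of the climb and the place of the transition state on the path. Conventions, so I stop looking them up. The setting, unless another is named: electronic energy, B3LYP-D3(BJ)/def2-SVP, the gas phase, with a barrier measured from the complex of the two partners. Also, by bond order is meant the Wiberg bond order in the IAO basis.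

Now the atom pairs C1 and C2, O4 and C8. 2% into the stretch of the path in which the bonds change, the electronic energy at B3LYP-D3(BJ)/def2-SVP in the gas phase stands at 14.1 kcal/mol above the complex of the two partners; C1-C2 is 2.69 Å long (bond order 0.05), O4-C8 is 2.51 Å long (0.06).

Where does the transition state lie? The transition state lies at 37% of the stretch of the path in which the bonds change.

How high does it stand? The calculation gives a barrier of 23.2 kcal/mol in electronic energy above the complex of the two partners at B3LYP-D3(BJ)/def2-SVP in the gas phase. Right beside it goes a barrier of 30.8 kcal/mol in electronic energy above the complex of the two partners at ωB97M-V/def2-TZVP//B3LYP-D3(BJ)/def2-SVP in the gas phase.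

At the transition state the reacting atoms form a ring of five atoms, and the shape is s-trans: the oxygen of the carbonyl group on C1 sits on the side of its bond to C1 away from C1-S9.

Is this transition state early or late? At the transition state the two forming bonds stand, on average, at 29% of their change in bond order; under 40% counts as early and over 60% as late, so it is early; the per cent of the stretch measures something else, the place on the way. The path runs in one stage.

Then on to C1-C2 and O4-C8 again. 50% into the stretch of the path in which the bonds change, the electronic energy at B3LYP-D3(BJ)/def2-SVP in the gas phase stands at 20.2 kcal/mol above the complex of the two partners; C1-C2 is 2.17 Å long (bond order 0.46), O4-C8 is 1.96 Å long (0.49). The point at 50% of that stretch is not the path's end: its energy stands 74.6 kcal/mol above the minimum at the product end of the path. The step as a whole has a reaction energy of -54.4 kcal/mol in electronic energy between the minima at the two ends of the path at B3LYP-D3(BJ)/def2-SVP in the gas phase. Oxidised sulfur needs a larger basis than def2-SVP. B3LYP-D3(BJ)/def2-SVP puts this step's reaction energy too low: on the same geometries ωB97M-V/def2-TZVP gives -47.9 kcal/mol.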